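On the board we have `N#CCC(=O)[N:2]1[CH:4]=[CH:8][CH2:7]1>>N#CCC(=O)/[N:2]=[CH:4]/[CH:8]=[CH2:7]`, and the bond that has to break is N2-C7, while no new pair of atoms gets joined. Let us read the rest off the drawing. On the left, N2, C4, C8 and C7 make up a four-membered ring, and N2 carries an acyl group with a cyano group at its end. On the right, the ring is gone and those four atoms form an open chain, with the acyl group still on N2. N2-C4 rises to a double bond. C8-C7 rises to a double bond. C4-C8 drops to a single bond.

The step drawn here, read from left to right, is a ring opening of N-acyl-2-azetines to N-acyl-1-azadienes.

The saddle point and the minima on both sides of it are optimised at B3LYP-D3(BJ)/def2-SVP, and every other level here is a single point on those structures. So we have some questions to put. How high is the barrier at the level of the geometry? What happens to that number at B3LYP-D3(BJ)/def2-TZVP, and what happens at ωB97X-D/def2-SVP? And where does the open chain stand relative to the ring at each of these levels?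

Let us fix our convention: unless the sentence names something else, read every energy as electronic energy at B3LYP-D3(BJ)/def2-SVP in the gas phase and every barrier as measured from the reactant at its lowest located minimum.

We begin by keeping the functional and changing the basis set: set against B3LYP-D3(BJ)/def2-SVP, B3LYP-D3(BJ)/def2-TZVP//B3LYP-D3(BJ)/def2-SVP lowers the barrier, counted from the reactant at its lowest located minimum, by 2.4 kcal/mol; both barriers are in electronic energy in the gas phase. Next we keep the basis set and swap the functional: set against B3LYP-D3(BJ)/def2-SVP, ωB97X-D/def2-SVP//B3LYP-D3(BJ)/def2-SVP raises the barrier, counted from the reactant at its lowest located minimum, by 5.9 kcal/mol; both barriers are in electronic energy in the gas phase.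

Now we write the barriers themselves on the board, in that order of levels: keeping the structures of the saddle point and of the minima on both sides as B3LYP-D3(BJ)/def2-SVP gave them, the barrier in electronic energy above the reactant at its lowest located minimum in the gas phase is 31.9 kcal/mol at B3LYP-D3(BJ)/def2-SVP, 29.5 kcal/mol at B3LYP-D3(BJ)/def2-TZVP and 37.8 kcal/mol at ωB97X-D/def2-SVP.

That leaves the two ends of the step, the ring on the left and the open chain on the right. We start the new column with a reaction energy of -11.9 kcal/mol between the reactant and the product, each at its lowest located minimum, in electronic energy at B3LYP-D3(BJ)/def2-SVP in the gas phase. The second line carries a reaction energy of -15.3 kcal/mol between the reactant and the product, each at its lowest located minimum, in electronic energy at B3LYP-D3(BJ)/def2-TZVP//B3LYP-D3(BJ)/def2-SVP in the gas phase. The third line carries a reaction energy of -6.8 kcal/mol between the reactant and the product, each at its lowest located minimum, in electronic energy at ωB97X-D/def2-SVP//B3LYP-D3(BJ)/def2-SVP in the gas phase.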